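`C[C:2](C)=[S+:6][O-:9].COc1ccc([C:5]#[CH:8])cc1`

Study notes, one step, two molecules in and one out. Two methyl groups sit on C2 of the sulfine `C[C:2](C)=[S+:6][O-:9]`, where C2 is double-bonded to S6 and S6 carries O9, with a formal plus on S6 and a formal minus on O9. The partner is a terminal alkyne, `COc1ccc([C:5]#[CH:8])cc1`: C5 bears a benzene ring with a methoxy group para to the alkyne, and C8 bears one hydrogen. The product side holds a single neutral molecule, `COc1ccc([C:5]2=[CH:8][O:9][S:6][C:2]2(C)C)cc1`, a five-membered ring with sulfur and oxygen as adjacent ring atoms. As drawn, from left to right, this step is a 1,3-dipolar cycloaddition of a sulfine (a thiocarbonyl oxide) to an alkyne.

Two new bonds stand on the product side. C2-C5 joins the carbon with the two methyl groups to the alkyne carbon with the aryl group, and O9-C8 joins the oxygen to the alkyne carbon with the hydrogen. As drawn, no bond breaks outright. C2-S6 drops to a single bond, and C5-C8 drops to a double bond. The formal charges on S6 and O9 are absent from the product. The ring runs C2, S6, O9, C8, C5 and back to C2. C8 is the one reacting atom that carries a hydrogen, and C2 carries none on either side. The aryl group on C5 stands next to C2 in the ring.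

Throughout this class two molecules become one; for both reaction energies the reactant side's energy is taken off the product side's: a difference between the separate, relaxed molecules of the two sides; everything here is at B3LYP-D3(BJ)/def2-SVP in the gas phase, the geometries and harmonic frequencies too. This step has an electronic reaction energy of -55.6 kcal/mol; with zero-point energy it stands at -51.3 kcal/mol: a correction of +4.3 kcal/mol. Joining two molecules into one turns part of their free motion into vibrations; each vibration holds zero-point energy even at absolute zero, and the product side carries more of that energy. Across all classes, over 22,029 computed steps in which two molecules become one (none larger than 28 non-hydrogen atoms), +4.5 kcal/mol is the median correction, and from +3.4 kcal/mol to +5.6 kcal/mol lie four in five; where no class is known, add 4.5 kcal/mol to the electronic reaction energy and keep a margin of 1.1 kcal/mol. That count is mostly of cycloadditions, though, and a whole class of any kind can lie outside its margin. Among 679 counted steps of this class the median correction is +4.3 kcal/mol; +3.8 kcal/mol to +4.8 kcal/mol holds four in five; this step lies inside that range. The finer rule puts the reaction energy with zero-point energy of a further step of the class at its electronic reaction energy plus 4.3 kcal/mol, margin 0.5 kcal/mol (how far that range reaches from its median); what the margin covers is the correction's spread, not the error of a reaction energy. For this step the coarser estimate is -51.1 kcal/mol, the computed value -51.3 kcal/mol: 0.2 kcal/mol away, inside the coarser rule's margin of 1.1 kcal/mol. The class's rule on this step: -55.6 kcal/mol plus 4.3 kcal/mol gives -51.3 kcal/mol, which is the computed value to the tenth; here the class's rule comes nearer. The def2-SVP basis is too small for the bonds of oxidised sulfur. On the same geometries the more reliable ωB97M-V/def2-TZVP gives this step an electronic reaction energy of -45.2 kcal/mol.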